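`C[C:6]#[N+][CH-:1]/[C:9](C)=[C:5](/C=O)[CH3:7]`

How high is the barrier of the step below at each level of theory used, and how far do the levels differ for this one saddle point?

The bond H7-C6 has to form and the bond H7-C7 has to break. The reaction as drawn is `C[C:6]#[N+][CH-:1]/[C:9](C)=[C:5](/C=O)[CH3:7]>>C/[CH:6]=N/[CH:1]=[C:9](/C)[C:5](C=O)=[CH2:7]`. As drawn, from left to right, this step is a [1,6] shift of hydrogen from a methyl group, cis to the dipole on the far carbon of the vinyl group, to the nitrile carbon of a C-vinyl nitrile ylide, giving a 2-azatriene.

Read the structures from the left. C7 is the methyl carbon on C5, and it carries H7 in the reactant. C5 also bears the formyl group and is double-bonded to C9, which bears a methyl group and is joined to C1. C1 carries the formal negative charge and stands next to the positively charged nitrogen, whose other neighbour is C6, the nitrile carbon with its own methyl group. In the product the former H7 is bonded to C6, C7 is a methylene end, and no formal charge remains. The chain between these ends is redrawn as well: C7-C5 rises to a double bond, C5-C9 drops to a single bond, C9-C1 rises to a double bond, and the triple bond between the nitrogen and C6 drops to a double bond.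

The saddle point and the minima on both sides were optimised at B3LYP-D3(BJ)/def2-SVP. Every other level here is a single point on those geometries. Two things are open. What barrier does each level give for this step? And how far does each single-point barrier lie from that of the level used for the geometries?

What follows is electronic energy at B3LYP-D3(BJ)/def2-SVP in the gas phase, with each barrier counted from the minimum at the reactant end of the path, wherever nothing else is named. For the transfer of H7 from C7 to C6, the calculation gives a 10.6 kcal/mol barrier above the minimum at the reactant end of the path, in electronic energy at B3LYP-D3(BJ)/def2-SVP in the gas phase. The first set of single points yields a 10.9 kcal/mol barrier above the minimum at the reactant end of the path, in electronic energy at ωB97X-D/def2-SVP//B3LYP-D3(BJ)/def2-SVP in the gas phase. The second set comes to a 12.6 kcal/mol barrier above the minimum at the reactant end of the path, in electronic energy at ωB97M-V/def2-TZVP//B3LYP-D3(BJ)/def2-SVP in the gas phase.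

Now the reaction energies. The step from the reactant to the product carries a reaction energy that comes to -13.2 kcal/mol between the minima at the two ends of the path, in electronic energy at B3LYP-D3(BJ)/def2-SVP in the gas phase. The first set of single points yields a reaction energy that comes to -17.6 kcal/mol between the minima at the two ends of the path, in electronic energy at ωB97X-D/def2-SVP//B3LYP-D3(BJ)/def2-SVP in the gas phase. The second set comes to a reaction energy that comes to -21.4 kcal/mol between the minima at the two ends of the path, in electronic energy at ωB97M-V/def2-TZVP//B3LYP-D3(BJ)/def2-SVP in the gas phase.

What separates the barriers from the reference? With B3LYP-D3(BJ)/def2-SVP as the reference, ωB97X-D/def2-SVP//B3LYP-D3(BJ)/def2-SVP moves the barrier, counted from the minimum at the reactant end of the path, by no more than 0.3 kcal/mol, in electronic energy in the gas phase: the two values count as about the same. For the same saddle point, with B3LYP-D3(BJ)/def2-SVP as the reference, ωB97M-V/def2-TZVP//B3LYP-D3(BJ)/def2-SVP gives a barrier, counted from the minimum at the reactant end of the path, that is 2.0 kcal/mol higher, in electronic energy in the gas phase.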